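Which groups sit on the reacting atoms as drawn in `C[C:4](=[CH2:5])[CH:7]=[O:9].C1[CH:1]=[CH:2]1>>C[C:4]1=[CH:7][O:9][C@H:2]2C[C@H:1]2[CH2:5]1`? The left molecule, `[CH2:5]=[C:4](C)[CH:7]=[O:9]`, is methacrolein, an open chain of four reacting atoms. C5 is a methylene end with two hydrogens, double-bonded to C4. C4 carries a methyl group and no hydrogen, and its remaining bond goes to C7. C7 is the aldehyde carbon, with one hydrogen and a double bond to the carbonyl oxygen O9. The right molecule, `[CH:2]1=[CH:1]C1`, is cyclopropene, a three-membered ring. C1 and C2 each bear one hydrogen, are joined by the double bond, and are both bonded to the ring's methylene carbon.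

As drawn, from left to right, this step is a hetero-Diels-Alder reaction of a heterodiene with an alkene.

Which bonds are made? Two bonds form, and both link one molecule to the other. C5-C1 forms between the methylene end and one alkene carbon of the ring. O9-C2 forms between the carbonyl oxygen and the other alkene carbon.

Which bonds change their order? C4-C7 rises to a double bond. C5-C4 drops to a single bond, as does C7-O9, and C1-C2 drops to a single bond too. No bond breaks, and the ring's methylene carbon takes part in none of these changes.

What shape do the reacting atoms take at the saddle point? There C4, C5, C1, C2, O9 and C7 form a ring of six atoms, and the shape is exo.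

What is new in the product, `C[C:4]1=[CH:7][O:9][C@H:2]2C[C@H:1]2[CH2:5]1`? A six-membered ring containing oxygen now shares the C1-C2 bond with the three-membered ring. C1 and C2 are drawn as stereocentres, each still bearing one hydrogen.

Counted from the separated molecules: electronic energies, gas phase, geometries from B3LYP-D3(BJ)/def2-SVP throughout. 0.0 kcal/mol: by so much this step's barrier moves from M06-2X/def2-TZVP, 19.2 kcal/mol, to ωB97M-V/def2-TZVP, 19.2 kcal/mol. The 153 steps of its class computed alike show +0.4 kcal/mol in the median for that change, eight of ten between 0.0 kcal/mol and +0.8 kcal/mol: this step lies at the lower edge of that span. Between M06-2X/def2-TZVP and ωB97M-V/def2-TZVP the class's median move is small, +0.4 kcal/mol: on a next step of this class computed alike it is the allowance that counts: 0.4 kcal/mol around the barrier at M06-2X/def2-TZVP with the median added, as in eight of ten or more of these steps. For this step the sum is 19.6 kcal/mol and the barrier at ωB97M-V/def2-TZVP 19.2 kcal/mol: 0.4 kcal/mol apart, within the allowance; with nothing added the two barriers lie 0.0 kcal/mol apart; this step is itself among the 153 steps counted.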